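`CC(=O)[C:6]#[N+:1][O-:3].c1csc([CH:9]=[CH2:2])c1`

Student: When someone quotes "the barrier" of this cycloaddition, which number do they mean?

Tutor: Look at the ring of atoms in which the bonds change. The reacting atoms C6, N1, O3, C2 and C9 form a ring of five atoms at the transition state. One molecule, `CC(=O)[C:6]#[N+:1][O-:3]`, brings C6, N1 and O3 in a row, with an acetyl group on C6, a formal positive charge on N1 and a formal negative charge on O3. The other molecule, `c1csc([CH:9]=[CH2:2])c1`, brings the vinyl carbons C9 and C2, and C9 carries the thiophene ring. C6-C9 forms and O3-C2 forms, which closes the ring of `CC(=O)[C:6]1=[N:1][O:3][CH2:2][C@H:9]1c1cccs1`. The drawn structures also show that C6-N1 drops to a double bond and C9-C2 drops to a single bond.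

How high is the saddle point, and how does the answer depend on the kind of energy that is quoted? A convention is needed before any value: barriers are counted from the separated molecules; unless something else is named they are given in electronic energy, in the gas phase, at ωB97M-V/def2-TZVP//B3LYP-D3(BJ)/def2-SVP. On that footing the calculation finds a 10.6 kcal/mol barrier in electronic energy above the separated molecules at ωB97M-V/def2-TZVP//B3LYP-D3(BJ)/def2-SVP in the gas phase.

Now go through the kinds of energy in turn. For the vibrational ground state, going from electronic energy to electronic energy with zero-point energy at B3LYP-D3(BJ)/def2-SVP in the gas phase moves the barrier, counted from the separated molecules, by 0.7 kcal/mol, which counts as about the same. The enthalpy of activation is the enthalpy of the transition state minus that of the reactants, thermal contributions included. In that kind the saddle point stands as a 10.9 kcal/mol barrier in enthalpy above the separated molecules at ωB97M-V/def2-TZVP//B3LYP-D3(BJ)/def2-SVP in the gas phase.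

What happens on the way to free energy? Here going from electronic energy to free energy (harmonic, 1 atm) at B3LYP-D3(BJ)/def2-SVP in the gas phase raises the barrier, counted from the separated molecules, by 13.6 kcal/mol. The computed result is a 24.2 kcal/mol barrier in free energy (harmonic, 1 atm) above the separated molecules at ωB97M-V/def2-TZVP//B3LYP-D3(BJ)/def2-SVP in the gas phase.

The low vibrational modes can be handled in another way, and then one obtains a 25.1 kcal/mol barrier in free energy (low modes after Grimme, 1 atm) above the separated molecules at ωB97M-V/def2-TZVP//B3LYP-D3(BJ)/def2-SVP in the gas phase.

The standard state remains. With the harmonic treatment, the same saddle point appears as a 22.3 kcal/mol barrier in free energy (harmonic, 1 M) above the separated molecules at ωB97M-V/def2-TZVP//B3LYP-D3(BJ)/def2-SVP in the gas phase.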